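In `[N-:9]=[N+:1]=[O:5].COC[C:6]1=[CH:7]CCCC1>>COC[C@@:6]12CCCC[C@@H:7]1[O:5][N:1]=[N:9]2`, the alkene carbon C6 carries the methoxymethyl group and a ring methylene, while its neighbour C7 carries one hydrogen and a ring methylene. The other molecule, `[N-:9]=[N+:1]=[O:5]`, is a chain of three atoms: N9 at one end with a formal negative charge, N1 in the middle with a formal positive charge, and O5 at the far end.

Which bonds must change? O5-C7 and N9-C6 form. C7-C6 drops to a single bond, and so does O5-N1. A five-membered ring of O5, N1, N9, C6 and C7 closes onto the six-membered carbocycle.

The step drawn here, read from left to right, is a 1,3-dipolar cycloaddition of nitrous oxide to an alkene.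

How high should the climb be? The forecaster reasoned that this dipole is reluctant to bend. Bending it toward the transition state was expected to be the main cost of the barrier. The substitution at C6 should add a small further cost to the approach.

What should the balance of the step be? The forecaster reasoned that the two new sigma bonds would outweigh the lost carbon-carbon pi bond and the lost pi bond of the dipole. The quaternary carbon of the new ring and the loss of alkene substitution should cost something. The step was expected to release energy on balance.

So how high is the climb? Throughout, unless the sentence names something else, read every energy as electronic energy at ωB97M-V/def2-TZVP on geometries from B3LYP-D3(BJ)/def2-SVP in the gas phase and every barrier as measured from the separated molecules. The saddle point presents a barrier that comes to 29.9 kcal/mol above the separated molecules, in electronic energy at ωB97M-V/def2-TZVP//B3LYP-D3(BJ)/def2-SVP in the gas phase. The blind forecast of 27.0 kcal/mol for the barrier in electronic energy above the separated molecules at ωB97M-V/def2-TZVP//B3LYP-D3(BJ)/def2-SVP in the gas phase proved 2.9 kcal/mol too low.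

What does the kind of energy do to that barrier? The first correction yields a barrier that comes to 30.9 kcal/mol above the separated molecules, in electronic energy with zero-point energy at ωB97M-V/def2-TZVP//B3LYP-D3(BJ)/def2-SVP in the gas phase. Next comes a barrier that comes to 30.1 kcal/mol above the separated molecules, in enthalpy at ωB97M-V/def2-TZVP//B3LYP-D3(BJ)/def2-SVP in the gas phase. The calculation then arrives at a barrier that comes to 42.3 kcal/mol above the separated molecules, in free energy (harmonic, 1 atm) at ωB97M-V/def2-TZVP//B3LYP-D3(BJ)/def2-SVP in the gas phase. A different treatment of the low modes brings a barrier that comes to 42.4 kcal/mol above the separated molecules, in free energy (low modes after Grimme, 1 atm) at ωB97M-V/def2-TZVP//B3LYP-D3(BJ)/def2-SVP in the gas phase.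

For a free energy of dissolved molecules, the standard state is the molar concentration of each species, where a gas is counted at its standard pressure. The saddle point on that footing shows a barrier that comes to 40.4 kcal/mol above the separated molecules, in free energy (harmonic, 1 M) at ωB97M-V/def2-TZVP//B3LYP-D3(BJ)/def2-SVP in the gas phase. Its counterpart is a barrier that comes to 40.5 kcal/mol above the separated molecules, in free energy (low modes after Grimme, 1 M) at ωB97M-V/def2-TZVP//B3LYP-D3(BJ)/def2-SVP in the gas phase.

From where is the climb counted? The two partners can first meet in a complex, and that minimum at the reactant end of the path is a second zero. From it the calculation reports a barrier that comes to 33.0 kcal/mol above the complex of the two partners, in electronic energy at ωB97M-V/def2-TZVP//B3LYP-D3(BJ)/def2-SVP in the gas phase. The same zero carries a barrier that comes to 36.5 kcal/mol above the complex of the two partners, in free energy (harmonic, 1 M) at ωB97M-V/def2-TZVP//B3LYP-D3(BJ)/def2-SVP in the gas phase.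

Where does the step lead?

The step ends with a reaction energy that comes to -13.2 kcal/mol between the separate, relaxed molecules of the two sides, in electronic energy at ωB97M-V/def2-TZVP//B3LYP-D3(BJ)/def2-SVP in the gas phase. The blind forecast of -14.0 kcal/mol for the reaction energy in electronic energy between the separate, relaxed molecules of the two sides at ωB97M-V/def2-TZVP//B3LYP-D3(BJ)/def2-SVP in the gas phase proved 0.8 kcal/mol too low, which counts as a hit. The path has a reaction energy that comes to -7.2 kcal/mol between the minima at the two ends of the path, in electronic energy at ωB97M-V/def2-TZVP//B3LYP-D3(BJ)/def2-SVP in the gas phase. The geometry method records a reaction energy that comes to -1.1 kcal/mol between the minima at the two ends of the path, in electronic energy at B3LYP-D3(BJ)/def2-SVP in the gas phase.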